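`C[SiH:6](C)[CH2:5][C:9](c1ncco1)=[O:7]`

Silicon sits on the methylene carbon C5 of the starting ketone: Si6 carries two methyl groups and one hydrogen, and C5 joins it to the carbonyl carbon C9. C9 bears the double-bonded oxygen O7 and also a five-membered ring holding one nitrogen, one oxygen and three carbons. The reaction as drawn is `C[SiH:6](C)[CH2:5][C:9](c1ncco1)=[O:7]>>C[SiH:6](C)[O:7][C:9](c1ncco1)=[CH2:5]`.

Reading the two sides against each other, Si6-C5 breaks and Si6-O7 forms, while C5-C9 rises to a double bond and C9-O7 drops to a single bond. The five-membered ring keeps its bonds as drawn.

As drawn, from left to right, this step is a 1,3-shift of a silyl group from carbon to oxygen.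

How high is the saddle point between these two structures? And how far does the answer depend on the kind of energy and on the level quoted? Energies are given in electronic energy at ωB97M-V/def2-TZVP//B3LYP-D3(BJ)/def2-SVP in the gas phase, unless something else is named, and a barrier is counted from the reactant at its lowest located minimum. On that convention the step has a barrier of 33.4 kcal/mol in electronic energy above the reactant at its lowest located minimum at ωB97M-V/def2-TZVP//B3LYP-D3(BJ)/def2-SVP in the gas phase.

What happens to this figure once vibrations enter? Zero-point energy is the vibrational energy that a molecule retains even in its lowest state. With that term the step has a barrier of 32.3 kcal/mol in electronic energy with zero-point energy above the reactant at its lowest located minimum at ωB97M-V/def2-TZVP//B3LYP-D3(BJ)/def2-SVP in the gas phase. Going from electronic energy to electronic energy with zero-point energy at B3LYP-D3(BJ)/def2-SVP in the gas phase lowers the barrier, counted from the reactant at its lowest located minimum, by 1.1 kcal/mol.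

Where does enthalpy place it? The step shows a barrier of 31.9 kcal/mol in enthalpy above the reactant at its lowest located minimum at ωB97M-V/def2-TZVP//B3LYP-D3(BJ)/def2-SVP in the gas phase. Going from electronic energy to enthalpy at B3LYP-D3(BJ)/def2-SVP in the gas phase lowers the barrier, counted from the reactant at its lowest located minimum, by 1.5 kcal/mol.

And free energy? Here the step comes to a barrier of 33.1 kcal/mol in free energy (harmonic, 1 atm) above the reactant at its lowest located minimum at ωB97M-V/def2-TZVP//B3LYP-D3(BJ)/def2-SVP in the gas phase. Going from electronic energy to free energy (harmonic, 1 atm) at B3LYP-D3(BJ)/def2-SVP in the gas phase moves the barrier, counted from the reactant at its lowest located minimum, by 0.3 kcal/mol, which counts as about the same.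

Does the treatment of the low modes move that figure? The calculation arrives at a barrier of 32.8 kcal/mol in free energy (low modes after Grimme, 1 atm) above the reactant at its lowest located minimum at ωB97M-V/def2-TZVP//B3LYP-D3(BJ)/def2-SVP in the gas phase. Going from electronic energy to free energy (low modes after Grimme, 1 atm) at B3LYP-D3(BJ)/def2-SVP in the gas phase moves the barrier, counted from the reactant at its lowest located minimum, by 0.6 kcal/mol, which counts as about the same.

What does the standard state do? The harmonic treatment yields a barrier of 33.1 kcal/mol in free energy (harmonic, 1 M) above the reactant at its lowest located minimum at ωB97M-V/def2-TZVP//B3LYP-D3(BJ)/def2-SVP in the gas phase. The treatment of the low modes yields a barrier of 32.8 kcal/mol in free energy (low modes after Grimme, 1 M) above the reactant at its lowest located minimum at ωB97M-V/def2-TZVP//B3LYP-D3(BJ)/def2-SVP in the gas phase.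

What remains is the level of theory: what do other levels give for the same structures? On the geometries optimised at B3LYP-D3(BJ)/def2-SVP, the saddle point's and those of the minima on both sides, the barrier in electronic energy above the reactant at its lowest located minimum in the gas phase comes to 36.8 kcal/mol at B3LYP-D3(BJ)/def2-SVP, 35.6 kcal/mol at M06-2X/6-31G(d), 33.8 kcal/mol at M06-2X/def2-TZVP, 35.8 kcal/mol at PBE0-D3(BJ)/def2-SVP and 33.4 kcal/mol at ωB97M-V/def2-TZVP. Set against the level of the optimisation, going from B3LYP-D3(BJ)/def2-SVP to M06-2X/6-31G(d)//B3LYP-D3(BJ)/def2-SVP, in electronic energy in the gas phase, lowers the barrier, counted from the reactant at its lowest located minimum, by 1.2 kcal/mol. In the same way, going from B3LYP-D3(BJ)/def2-SVP to M06-2X/def2-TZVP//B3LYP-D3(BJ)/def2-SVP, in electronic energy in the gas phase, lowers the barrier, counted from the reactant at its lowest located minimum, by 3.0 kcal/mol. Likewise, going from B3LYP-D3(BJ)/def2-SVP to PBE0-D3(BJ)/def2-SVP//B3LYP-D3(BJ)/def2-SVP, in electronic energy in the gas phase, moves the barrier, counted from the reactant at its lowest located minimum, by 1.0 kcal/mol, which counts as about the same.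

Where does the step lead?

The step has a -7.1 kcal/mol reaction energy in electronic energy between the minima at the two ends of the path at B3LYP-D3(BJ)/def2-SVP in the gas phase.

The step shows a -8.5 kcal/mol reaction energy in electronic energy between the minima at the two ends of the path at ωB97M-V/def2-TZVP//B3LYP-D3(BJ)/def2-SVP in the gas phase.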